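At the reactant end of the path stands a ring of four carbon atoms, and the reaction drawn from it is `C[C:5]1=[CH:3][C:4](=O)[C@@:7]1(C)F>>C/[C:5]([CH:3]=[C:4]=O)=[C:7](/C)F`. The step drawn here, read from left to right, is an electrocyclic ring opening of a cyclobutenone to a vinylketene.

Read by the labels, the ring runs from C3 to C4, on to C7, on to C5 and back to C3. C4 carries the carbonyl oxygen, C3 carries a single hydrogen, and C5 carries a methyl group. C7 carries a second methyl group and the fluorine atom, and with four different neighbours it is a stereocentre in the drawn reactant. The one double bond inside the ring is C3-C5. The drawn product has no ring: the four former ring carbons form an open chain in the order C4, C3, C5, C7. In that chain C4 is the central carbon of the ketene unit, with double bonds to C3 and to oxygen, and C7 still carries its methyl group and the fluorine atom. Counting atoms on both sides gives the same total, so reactant and product are isomers and the step only redistributes bonds among the same atoms.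

The drawings name the changes. C4-C7 breaks. C4-C3 rises to a double bond. C5-C7 rises to a double bond. C3-C5 drops to a single bond. No pair of atoms that was unbound in the reactant becomes bonded in the product.

That leaves several questions open. How high is the barrier to this change? Where between the two ends does the transition state lie, and how far has C4-C7 come there? Does the path stop at an intermediate on its way? And how do the two ends of the path stand in energy against each other?

For the figures that answer them, energies are given in electronic energy at B3LYP-D3(BJ)/def2-SVP in the gas phase, unless something else is named, and a barrier is counted from the minimum at the reactant end of the path. Throughout, the bond orders are of Wiberg's kind, in the IAO basis.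

The pair of atoms to watch along the path is C4 and C7, the two carbons whose bond has to break. On the way up, the ring bond between them gives this picture of the molecule: 24% into the stretch of the path in which the bonds change, the electronic energy at B3LYP-D3(BJ)/def2-SVP in the gas phase stands at 15.6 kcal/mol above the minimum at the reactant end of the path; C4-C7 is 1.75 Å long (bond order 0.76).

The next place to look is the top of the climb. The transition state lies at 55% of the stretch of the path in which the bonds change. On the same scale, C4-C7 reaches half of its change at 50% of that stretch. The saddle point calls for a second look at the same pair of carbon atoms. 55% into the stretch of the path in which the bonds change, the electronic energy at B3LYP-D3(BJ)/def2-SVP in the gas phase stands at 25.7 kcal/mol above the minimum at the reactant end of the path; C4-C7 is 2.11 Å long (bond order 0.39). The climb to this saddle point comes out as a barrier of 25.7 kcal/mol in electronic energy above the minimum at the reactant end of the path at B3LYP-D3(BJ)/def2-SVP in the gas phase. Beside it stands a barrier of 29.6 kcal/mol in electronic energy above the minimum at the reactant end of the path at ωB97M-V/def2-TZVP//B3LYP-D3(BJ)/def2-SVP in the gas phase. As for its place between the two ends, judged by how far the bond changes have come, the transition state is central. Between those two ends, the path runs in one stage.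

Beyond the saddle point, the thing to look at is the same pair of atoms at the close of the stretch in which the bonds change.

100% into the stretch of the path in which the bonds change, the electronic energy at B3LYP-D3(BJ)/def2-SVP in the gas phase stands at 13.2 kcal/mol above the minimum at the reactant end of the path; C4-C7 is 2.57 Å long (bond order 0.09). At 100% of that stretch the path is not yet at its end: the energy there lies 14.5 kcal/mol above the minimum at the product end of the path. The step has a reaction energy of -1.3 kcal/mol in electronic energy between the minima at the two ends of the path at B3LYP-D3(BJ)/def2-SVP in the gas phase.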